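The forecaster had the two structures and the bonds that change in front of it, and it had no number from any calculation. The step on the page is `C/[N+:1]([CH2-:2])=[CH:4]\C.C[C:6]#[C:8]C1OCCO1>>C[N:1]1[CH2:2][C:8](C2OCCO2)=[C:6](C)[C@H:4]1C`. The step drawn here, read from left to right, is a 1,3-dipolar cycloaddition of an azomethine ylide to an alkyne. Partner A is `[CH2-:2]/[N+:1](C)=[CH:4]/C`, which bears N1, C2 and C4, and partner B is `C[C:6]#[C:8]C1OCCO1`, which bears C6 and C8.

Start with what the drawing shows. Partner A has a chain of three atoms that take part: C2, N1 and C4. N1 carries a methyl group and a plus sign. C2 is a methylene end with a minus sign, bonded to N1. C4 is joined to N1 by a double bond and carries a methyl group and one hydrogen. Partner B is a short alkyne: C6 carries a methyl group, and C8 carries a dioxolane ring. That ring takes no part in the bonds that change. Two bonds form, C2-C8 and C4-C6, and no bond breaks. C4-N1 drops to a single bond, and the triple bond between C6 and C8 is drawn as a double bond in the product. The new ring has five atoms: N1, C2, C8, C6 and C4.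

The forecaster reasoned that partner A would be very reactive because neither of its ends carried a stabilising group. It reasoned that partner B had no conjugating acceptor, and that the dioxolane ring on C8 and the methyl on C6 would have small effects. The forecaster expected a low barrier above the complex of the two partners. The forecaster thought that C2 would be the more nucleophilic end and the easier one to reach. It expected C8 to be the slightly more electron-poor carbon of the alkyne. It expected C2-C8 to be the more developed bond at the transition state. C4-C6 should be the longer one, since it would join two carbons that each carried a methyl group. The forecaster expected a slight difference between them because it judged the alkyne to be nearly symmetric. The forecaster concluded that the transition state would be early because both new bonds would still be long and the alkyne only slightly bent.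

Now to the computed structures. The level is ωB97M-V/def2-TZVP//B3LYP-D3(BJ)/def2-SVP in the gas phase, the energies are given in electronic energy and a barrier is counted from the complex of the two partners, unless something else is named. Looking at the two molecules apart, the calculation places the HOMO of partner A at -3.9 eV at B3LYP-D3(BJ)/def2-SVP and the LUMO of partner A at 0.1 eV at B3LYP-D3(BJ)/def2-SVP. On the alkyne side sit the HOMO of partner B at -7.0 eV at B3LYP-D3(BJ)/def2-SVP and the LUMO of partner B at 0.9 eV at B3LYP-D3(BJ)/def2-SVP. The gap from the HOMO of partner A to the LUMO of partner B at B3LYP-D3(BJ)/def2-SVP, 4.8 eV, is smaller than the gap from the HOMO of partner B to the LUMO of partner A at B3LYP-D3(BJ)/def2-SVP, 7.1 eV.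

Next, the height of the step. The climb comes out as a barrier that comes to 3.4 kcal/mol in electronic energy above the complex of the two partners at ωB97M-V/def2-TZVP//B3LYP-D3(BJ)/def2-SVP in the gas phase. The blind forecast of 11.0 kcal/mol for the barrier in electronic energy above the complex of the two partners at ωB97M-V/def2-TZVP//B3LYP-D3(BJ)/def2-SVP in the gas phase was 7.6 kcal/mol too high. The whole step comes with a -83.0 kcal/mol reaction energy in electronic energy between the minima at the two ends of the path at ωB97M-V/def2-TZVP//B3LYP-D3(BJ)/def2-SVP in the gas phase.

Now the saddle point itself, which has a single imaginary frequency of 195i cm-1. Take the bond that closes on the methylene end: the optimised structure has C2-C8 at 2.51 Å at the transition state. The forecast of 2.25 Å for C2-C8 was 0.26 Å too short. On the methyl-bearing side, the same structure has C4-C6 at 2.62 Å. The forecast of 2.40 Å for C4-C6 was 0.22 Å too short. C2-C8 at the transition state, 2.51 Å, is shorter than C4-C6, 2.62 Å. For scale, the product end of the path has C2-C8 at 1.52 Å at the product end of the path and C4-C6 at 1.53 Å.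

A second reading of the same geometry comes from the electrons. Charges are IAO charges and bond orders are Wiberg bond orders in the IAO basis, at B3LYP-D3(BJ)/def2-SVP. The two new bonds stand at C2-C8 with a bond order of 0.17 at the transition state and C4-C6 with a bond order of 0.16. The bonds already in place show C6-C8 with a bond order of 2.60, C4-N1 with a bond order of 1.35 and C2-N1 with a bond order of 1.34. Turning to the motion at the saddle point, C2-C8 makes up 56% of the stretching of the two forming bonds in the imaginary mode, and C4-C6 makes up 44% of the stretching of the two forming bonds in the imaginary mode. Between the two molecules, partner A has given up 0.14 e of charge at the transition state, and partner B has taken up 0.14 e of charge at the transition state.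

How far along is the step at this point? C2-C8 has covered 17% of the way to its product bond order at the transition state, and C4-C6 has covered 15% of the way to its product bond order. On average the two forming bonds stand at 16% of their change in bond order. The blind forecast that the transition state would be early holds: the transition state is early.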